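`COC(=O)[C:9]#[N+:7][N-:2]C.C/[CH:8]=[CH:3]\CC#N`

The bonds we have to make are C9-C3 and N2-C8, and we read them off the reaction as drawn: `COC(=O)[C:9]#[N+:7][N-:2]C.C/[CH:8]=[CH:3]\CC#N>>COC(=O)[C:9]1=[N:7][N:2](C)[C@H:8](C)[C@@H:3]1CC#N`. No bond is drawn as broken outright, so let us go round the atoms slowly and see what else differs between the two sides.

On the left, in the molecule with the ester group, C9 carries that ester group and is drawn with a triple bond to N7. N7 holds the formal positive charge and is bonded to N2. N2 holds the formal negative charge and carries a methyl group. In the other molecule, C8 and C3 are joined by a double bond. C8 carries a methyl group, and C3 carries a methylene group that leads on to the cyano group. These two substituents are drawn on the same side of the double bond.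

On the right, C9 is bonded to C3 and N2 is bonded to C8, so a ring closes, and it holds five atoms: C9, N7, N2, C8 and C3. C9-N7 is drawn triple on the left and double on the right. C3-C8 drops to a single bond. N2-N7 is drawn single on both sides. The ring carries no formal charges, and C8 and C3 are stereocentres in it.

The step drawn here, read from left to right, is a 1,3-dipolar cycloaddition of a nitrile imine to an alkene.

We take the path in order, from the reactant end towards the product end, and we stop at the atoms we have just named. Unless the sentence names something else, read every energy as electronic energy at B3LYP-D3(BJ)/def2-SVP in the gas phase and every barrier as measured from the complex of the two partners. Charges are IAO charges and bond orders are Wiberg bond orders in the IAO basis.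

Our eyes go to C9 and C3, and to N2 and C8: 3% of the way along the stretch of the path in which the bonds change, the electronic energy at B3LYP-D3(BJ)/def2-SVP in the gas phase lies 9.3 kcal/mol above the complex of the two partners; C9-C3 measures 2.62 Å (bond order 0.06), N2-C8 measures 2.76 Å (0.05).

Where does the transition state lie? The transition state lies at 27% of the stretch of the path in which the bonds change.

How high does it stand? The climb comes out as a barrier that comes to 11.8 kcal/mol above the complex of the two partners, in electronic energy at B3LYP-D3(BJ)/def2-SVP in the gas phase, beside a barrier that comes to 14.8 kcal/mol above the complex of the two partners, in electronic energy at ωB97M-V/def2-TZVP//B3LYP-D3(BJ)/def2-SVP in the gas phase.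

How far have the two forming bonds come at that point? The two forming bonds have made 20% of their change in bond order at the transition state, on average: by that measure (under 40% early, over 60% late) it is early; where it lies on the way, in per cent of the stretch, is another measure. Along the path the bonds change in one stage.

We look again at C9 and C3, and at N2 and C8: 99% of the way along the stretch of the path in which the bonds change, the electronic energy at B3LYP-D3(BJ)/def2-SVP in the gas phase lies 43.3 kcal/mol below the complex of the two partners; C9-C3 measures 1.54 Å (bond order 0.97), N2-C8 measures 1.68 Å (0.86). The path goes on beyond the point at 99% of that stretch: the energy there is still 15.6 kcal/mol above the minimum at the product end of the path. The calculation gives a -58.9 kcal/mol reaction energy between the minima at the two ends of the path, in electronic energy at B3LYP-D3(BJ)/def2-SVP in the gas phase.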